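How far does the barrier of this step move between the two kinds of calculation, and what should I allow for on a next step of its class?

Let us read the groups off the drawing: `[N-:5]=[N+:6]=[O:4].CC(=O)[C:8]1=[CH:3]C(=O)C=CC1=O>>CC(=O)[C@:8]12C(=O)C=CC(=O)[C@H:3]1[N:5]=[N:6][O:4]2`. As drawn, from left to right, this step is a 1,3-dipolar cycloaddition of nitrous oxide to an alkene.

Nitrous oxide, `[N-:5]=[N+:6]=[O:4]`, is a chain of three atoms: N5 at one end with a formal negative charge, N6 in the middle with a formal positive charge, and O4 at the other end. The alkene is the ring double bond C8-C3 of `CC(=O)[C:8]1=[CH:3]C(=O)C=CC1=O`, a quinone: a six-membered carbon ring with two ring carbonyl groups and a second carbon-carbon double bond. C8 bears the acetyl group and is bonded to one ring carbonyl carbon. C3 bears a hydrogen and is bonded to the other ring carbonyl carbon.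

Two bonds form in this step. O4 joins C8, the carbon with the acetyl group, and O4-C8 is a new bond. N5 joins C3, the carbon with the hydrogen, and N5-C3 is a new bond. The ring double bond C8-C3 drops to a single bond, and O4-N6 drops to a single bond. Between N5 and N6 the drawing shows a double bond on both sides of the arrow.

The product, `CC(=O)[C@@:8]12[O:4][N:6]=[N:5][C@@H:3]1C(=O)C=CC2=O`, carries a new ring through O4, N6, N5, C3 and C8, sharing C3 and C8 with the carbon ring. C8 now bears O4 and keeps its acetyl group; C3 now bears N5 and keeps its hydrogen.

The geometries come from B3LYP-D3(BJ)/def2-SVP; the barriers, electronic energies in the gas phase, count from the separated molecules. The barrier of this step: 32.8 kcal/mol at M06-2X/def2-TZVP; 29.3 kcal/mol at ωB97M-V/def2-TZVP; the move, -3.5 kcal/mol. The 75 steps of its class computed alike show -3.1 kcal/mol in the median for that change, eight of ten between -3.5 kcal/mol and -2.7 kcal/mol: this step lies at the lower edge of that span. In eight of ten or more of these steps the class's median, added to the barrier at M06-2X/def2-TZVP, gave the barrier at ωB97M-V/def2-TZVP to within 0.4 kcal/mol: on a next step of the class computed alike allow for that much. Held against this step: the sum, 29.7 kcal/mol, lies 0.4 kcal/mol from the barrier at ωB97M-V/def2-TZVP, 29.3 kcal/mol: inside the allowance.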